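`COC(=O)[C:6]1=[CH:8][CH:5]=[CH:9][S:4][C:1]1(C)C>>COC(=O)[C:6](/[CH:8]=[CH:5]\[CH:9]=[S:4])=[C:1](C)C`

`C[C:1]1(C)[CH:6]=[CH:8][CH:5]=[CH:9][S:4]1>>C[C:1](C)=[CH:6]/[CH:8]=[CH:5]\[CH:9]=[S:4]`

The two reactions shown share their class: either one, taken from left to right as drawn, is a six-electron ring opening of a 2H-thiopyran, in which the bond from sulfur to the saturated ring carbon breaks, to an open-chain thiocarbonyl compound with a cis middle double bond.

Both reactions share the same six-atom framework, S4, C1, C6, C8, C5 and C9, with two methyl groups on C1 on each side. On the left-hand side of each reaction these atoms form a six-membered ring, in which S4 is bonded to both C1 and C9, and the drawn double bonds are C6-C8 and C5-C9. The right-hand side holds an open chain with the sequence C1, C6, C8, C5, C9, S4. S4-C1 breaks. C1-C6, C8-C5 and S4-C9 each rise to a double bond. C6-C8 and C5-C9 each drop to a single bond. The one group that is changed stands on C6: the methoxycarbonyl member carries a methoxycarbonyl group there, the hydrogen member a hydrogen atom. On both sides this group sits on an atom whose bonds change, and that atom is directly bonded to C1, one end of the broken bond. On the left-hand side C6 is a ring carbon next to C1; on the right-hand side it is a chain carbon double-bonded to C1.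

Right-hand side less left-hand side, taken between the reactant and the product, each at its lowest located minimum: that is either member's reaction energy; neither the kind of energy nor the medium changes: each number is an electronic reaction energy in the gas phase; reaction energies are ranked with their signs, the more negative being the lower, and not ranked at 1.0 kcal/mol or less apart; at neither level is a structure relaxed again: reactants and products stand as optimised at B3LYP-D3(BJ)/def2-SVP. The methoxycarbonyl member has a reaction energy of 17.8 kcal/mol at B3LYP-D3(BJ)/def2-SVP, the hydrogen member one of 10.9 kcal/mol: the hydrogen member is lower in reaction energy by 6.9 kcal/mol. The methoxycarbonyl member's reaction energy at B3LYP-D3(BJ)/def2-TZVP amounts to 16.8 kcal/mol, the hydrogen member's to 10.0 kcal/mol, so that the hydrogen member lies 6.8 kcal/mol lower. On paper, the hydrogen member's reaction forwards and the methoxycarbonyl member's backwards add up to an exchange, whose energy is the hydrogen member's reaction energy less the methoxycarbonyl member's. The step from B3LYP-D3(BJ)/def2-SVP to B3LYP-D3(BJ)/def2-TZVP changes the reaction energy of the methoxycarbonyl member by -1.0 kcal/mol and that of the hydrogen member by -0.9 kcal/mol; the difference reads -6.9 kcal/mol at B3LYP-D3(BJ)/def2-SVP and -6.8 kcal/mol at B3LYP-D3(BJ)/def2-TZVP and so changes by 0.1 kcal/mol. Within the class (263 counted pairs from 242 reactions), the median sizes are 0.6 kcal/mol for the shift of a reaction energy and 0.4 kcal/mol for the change of a difference; in eight pairs out of ten the change stays at 0.7 kcal/mol or less; ranking is possible at B3LYP-D3(BJ)/def2-SVP for 222 pairs: at B3LYP-D3(BJ)/def2-TZVP the ranking comes out the same in 216, opposite in none, too close to call in 6; this pair is one of the pairs counted for the class. For a pair of the class that was not counted, carry the difference at B3LYP-D3(BJ)/def2-SVP over unchanged; eight times out of ten the difference at B3LYP-D3(BJ)/def2-TZVP lies within 0.7 kcal/mol of that; the ranking is kept in 216 of 222 ranked pairs; one reaction energy alone shifts by 0.6 kcal/mol in the median, more than the 0.4 kcal/mol of a difference but short of double; the counts compare one setting with the other and give no verdict on either level. The rule, applied to this pair, misses by 0.1 kcal/mol, within the 0.7 kcal/mol allowed; at B3LYP-D3(BJ)/def2-SVP as at B3LYP-D3(BJ)/def2-TZVP, the lower reaction energy belongs to the hydrogen member.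

How often such an estimate holds was counted on some computed cases of the class; for further cases it may hold less often.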